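Start with the groups on the reacting atoms, and read them straight off the drawing: `O=[C:8]=[CH:7]F.Clc1ccccc1[CH:4]=[O:3]>>O=[C:8]1[C@@H:7](F)[C@H:4](c2ccccc2Cl)[O:3]1`. What sits on C7? One fluorine and one hydrogen, and C7 is doubly bonded to C8. What sits on C8? An oxygen, doubly bonded, on the side away from C7, so C8 carries neither a hydrogen nor a carbon group of its own. The molecule on the left is therefore a ketene with one fluorine on its terminal carbon, C7. Now look at the molecule on the right, an aldehyde. C4 carries one hydrogen and a benzene ring, and it is doubly bonded to O3, which bears nothing else. And where is the chlorine? It stands on the ring carbon right next to the one that holds C4, the ortho position, so it sits on no reacting atom.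

As drawn, from left to right, this step is a [2+2] cycloaddition of a ketene with a carbonyl compound to a beta-lactone.

Which bonds change, then? Two new bonds form. C7-C4 is a new bond that joins the fluorine-bearing carbon of the ketene to the aldehyde carbon. C8-O3 is a new bond that joins the central carbon of the ketene to the aldehyde oxygen. Two bonds already in place change their order as well: C7-C8 drops to a single bond, and C4-O3 drops to a single bond. As drawn, nothing breaks outright, and the fluorine and the chlorine stay on the carbons that held them.

What do you have at the end? The product is a four-membered ring with one oxygen in it. Walk round that ring: C8 to C7, C7 to C4, C4 to O3, and O3 back to C8. The oxygen that stood doubly bonded on C8 in the ketene is still there, now as the carbonyl oxygen of the lactone, outside the ring. C7 keeps its fluorine and its hydrogen, and C4 keeps its hydrogen and its ortho-chlorinated benzene ring. Each of these two carbons now has four different neighbours, and the product is drawn with a defined configuration at both C7 and C4.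

At B3LYP-D3(BJ)/def2-SVP in the gas phase: electronic energies, counted from the complex of the two partners; a bond's progress is the share made of its change in Wiberg bond order between the path's two ends. 12.7 kcal/mol up to the saddle point, -33.8 kcal/mol from end to end of the path. At the saddle point C7-C4 measures 2.60 Å (bond order 0.16) and C8-O3 measures 1.75 Å (bond order 0.45). At the saddle point the two forming bonds have come 29% of their way on the mean; its class, 342 steps computed alike, has a median of 34%, with eight of ten from 29% to 41%: this step lies at the lower edge of that span, within a point of its end. Cut in two at their median reaction energy, -30.7 kcal/mol, these steps part so: the more downhill half has its saddle points at a median of 32%, the other half at 36%: 4 points apart, the more downhill half the less far along, but step by step the tie is weak (a correlation of +0.33 between reaction energy and progress; under +0.50): in this class the two halves do not part clearly; this step is of the more downhill half. Beside two other classes computed alike, from the most downhill on, each with its median reaction energy and the median of how far the bonds have come at its saddle points: a 1,3-dipolar cycloaddition of a nitrile sulfide to an alkyne, 205 steps: -75.4 kcal/mol, 18%; this step's class, 342 steps: -30.7 kcal/mol, 34%; an electrocyclic ring opening of a cyclobutene, 210 steps: -9.5 kcal/mol, 45%. A next step of this step's class has 7 points to allow for around the class's median: eight of ten or more of its steps keep within that.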